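The bonds to be made and broken are named by the atom labels of `CC(=O)N[CH2:3][CH2:9][Se@@:4](C)=[O:5]>>CC(=O)N[CH:3]=[CH2:9].C[Se:4][OH:5]`. As drawn, from left to right, this step is a selenoxide syn elimination. On the left stands a single molecule, `CC(=O)N[CH2:3][CH2:9][Se@@:4](C)=[O:5]`: an acetamide whose nitrogen carries a two-carbon chain, with C3 bonded to that nitrogen and C9 at the end of the chain. C3 bears the hydrogen H3, and C9 is bonded to the selenium atom Se4. Se4 is drawn as a stereocentre, and O5 is doubly bonded to it. On the right stand two molecules. The first is `[CH2:9]=[CH:3]NC(C)=O`, an acetamide with a vinyl group on its nitrogen. The second is `C[Se:4][OH:5]`, in which Se4 has a single bond to O5 and O5 carries the former H3. The one new bond is H3-O5. H3-C3 breaks, and C9-Se4 breaks. C3-C9 rises to a double bond. The bond between selenium and oxygen is drawn double on the left and single on the right, and the stereocentre at Se4 is absent from the right side. Each reaction energy is the difference between the separate, relaxed molecules of the two sides: what the product side has, less what the reactant side has; everything here is at B3LYP-D3(BJ)/def2-SVP in the gas phase, the geometries and harmonic frequencies too; throughout this class one molecule becomes two. This step's reaction energy is 0.1 kcal/mol in electronic energy and -2.4 kcal/mol with zero-point energy: a correction of -2.5 kcal/mol. Every vibration keeps some energy even at absolute zero, its zero-point energy; two molecules made from one have fewer vibrations together than the one had. Over 8,144 computed steps of every class in which one molecule becomes two (up to 24 non-hydrogen atoms), the median correction is -3.8 kcal/mol, four in five from -5.0 kcal/mol to -2.4 kcal/mol; for any such step of a class not counted here: take 3.8 kcal/mol off its electronic reaction energy; margin 1.4 kcal/mol. Counting this class alone, 106 steps give a median correction of -2.3 kcal/mol, four in five between -2.7 kcal/mol and -1.9 kcal/mol; the step told here stands inside that range. The finer rule puts the reaction energy with zero-point energy of a further step of the class at its electronic reaction energy less 2.3 kcal/mol, margin 0.4 kcal/mol (how far that range reaches from its median); what the margin covers is the correction's spread, not the error of a reaction energy. For this step the coarser estimate is -3.7 kcal/mol, the computed value -2.4 kcal/mol: 1.3 kcal/mol away, inside the coarser rule's margin of 1.4 kcal/mol. By the class's median, 0.1 kcal/mol less 2.3 kcal/mol, the estimate for this step is -2.2 kcal/mol: a gap of 0.2 kcal/mol to the computed -2.4 kcal/mol, inside the class's margin of 0.4 kcal/mol; here the class's rule comes nearer.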